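`n1c(nc2n[c:6](/[N:8]=C/N(C)C)[c:7]([cH:1]c2c1)-[c:3]1[c:4](ccc[c:10]1[Cl:5])[Cl:9])C`

A pyrimidine fused along an edge to a pyridine forms the bicyclic core here, and a benzene ring hangs from the pyridine half by a single bond. The pyrimidine half carries a methyl group, and the pyridine half carries an amidine chain that runs from N8 through a carbon to a dimethylamino group. Your question was a fair one: how high is the climb when the benzene ring swings round?

Here is the drawing: `n1c(nc2n[c:6](/[N:8]=C/N(C)C)[c:7]([cH:1]c2c1)-[c:3]1[c:4](ccc[c:10]1[Cl:5])[Cl:9])C`

Read the moving part straight off it: the bond C3-C7 is the axis, and the benzene ring swings about it while the core stays put. The step is a turn around the bond that joins two aromatic rings, by way of the flat form. Now look at what sits around the joint. Next to the axis, C10 bears a chlorine, C4 bears a chlorine, C6 bears a nitrogen substituent and C1 bears a hydrogen. Going through the plane brings C10 past C1 and C4 past C6.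

A forecaster, given the drawing and the motion alone, judged that only the hydrogen on C1 spared the axis from being fully hemmed in. At the start, the forecaster pictured the chlorinated ring standing almost at a right angle to the core, as both chlorines were too large to allow much overlap between the rings. The unequal flanks, the forecaster thought, tilted it a little away from a true right angle. The forecaster reasoned that the turn forced both contacts at once, Cl5 against H1 and Cl9 against N8, and took the second as the costly one that set the barrier, as no route avoided a chlorine passing N8. Relief still seemed available: N8 carried only one substituent and a lone pair, which let the amidine chain swing away or leave the ring plane, while the bonds at C3 and C7 could splay and the rings could pucker. The forecaster therefore placed the barrier below that of an axis with all its flanks occupied, yet still substantial.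

Now for what the calculation found. Energies and structures were taken from OrbMol v2 (a neural network potential). Follow the geometry first, then the energy. At the outset the twist about C3-C7 is about 85°, at the top 13°, at the finish about 80°. The torsion C10-C3-C7-C6 is 172° at the top. Next take each contact point in turn. Where C10 passes C1, Cl5···H1 closes to 2.34 Å at the top. Where C4 passes C6, the nearest approach is Cl9···N8 at 2.76 Å. The potential aims to copy ωB97M-V/def2-TZVPD. Look at the joint itself as well. At the top C3-C7 comes to 1.50 Å; it is 1.48 Å at the outset and 1.48 Å at the finish. The angle C3-C7-C6 is 119° at the outset, 129° at the top and 119° at the finish.

Gas-phase electronic energy is meant, measured from the starting form. The answer to your question is this: the turn climbs to a saddle point 35.6 kcal/mol above the start. The path began from a single initial conformer. Compare the ends of the path: end minus start is 0.0 kcal/mol, too little to call one the lower. One ring is symmetric about the axis in the drawing, so a turn in the opposite sense brings equivalent atoms together; it was not computed.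

Now set the forecast beside these results. The forecast of 20.0 kcal/mol for the barrier was 15.6 kcal/mol too low. The forecaster's other call concerned the shape at the beginning. On the twist at the start the forecaster said 80°, which is about 5° too narrow.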